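`COC[N:7]=[N+:1]=[N-:8].CCOC[C:9]#[CH:2]`

The ring of atoms in which the bonds change runs through N7, N1, N8, C2 and C9 in this reaction: `COC[N:7]=[N+:1]=[N-:8].CCOC[C:9]#[CH:2]>>CCOC[c:9]1[n:7](COC)[n:1][n:8][cH:2]1`. The step drawn here, read from left to right, is a 1,3-dipolar cycloaddition of an azide to an alkyne. The azide is methoxymethyl azide, a chain of three nitrogen atoms: N7 carries the methoxymethyl group, the central N1 bears a formal positive charge, and the open end, N8, bears a formal negative charge. The alkyne is ethyl propargyl ether, with its triple bond between C9 and C2: C9 carries the ethoxymethyl group, and C2, the terminal carbon, carries a hydrogen. The product is one neutral molecule, a triazole whose ring holds three adjacent nitrogen atoms and two carbon atoms. Two bonds are new on the product side: N7-C9 forms between the substituted end of the azide and the substituted carbon of the alkyne, and N8-C2 forms between the open end of the azide and the terminal carbon. No atom leaves. What is gone is the bonding as drawn in the two chains: the two cumulated double bonds of the azide and the triple bond of the alkyne no longer appear, and the atom pairs of N7-N1, N1-N8 and C9-C2 remain joined as ring bonds. The formal charges at N1 and N8 are absent from the product. The new N7-C9 bond places the methoxymethyl and ethoxymethyl groups on adjacent ring atoms. In this class two molecules become one; the geometries, the harmonic frequencies and the energies all come from one level, B3LYP-D3(BJ)/def2-SVP in the gas phase; for both reaction energies the reactant side's energy is taken off the product side's: a difference between the separate, relaxed molecules of the two sides; 298.15 K, every species an ideal gas at 1 atm. The correction of this step is +19.7 kcal/mol: its reaction energy is -78.9 kcal/mol in electronic energy and -59.2 kcal/mol in free energy. By itself the entropy term is +15.7 kcal/mol: of two molecules' translation and rotation only one molecule's is left in the product; the rest of the correction, +4.0 kcal/mol, is zero-point energy and thermal enthalpy. Taking every class together, over 22,021 computed steps in which two molecules become one, none larger than 28 non-hydrogen atoms, the corrections have their median at +18.1 kcal/mol; +16.1 kcal/mol to +19.7 kcal/mol holds four in five; where no class is known, add 18.1 kcal/mol to the electronic reaction energy and keep a margin of 2.0 kcal/mol. That margin comes from the classes counted, most of them cycloadditions, and does not hold for every class: many steps that join two molecules add only about 15 kcal/mol. Narrowed to this class (427 counted steps) the median correction is +18.3 kcal/mol and four in five fall between +16.9 kcal/mol and +19.8 kcal/mol; the step told here stands inside that range. To estimate the reaction energy in free energy of a further step of this class, add 18.3 kcal/mol to its electronic reaction energy and allow 1.5 kcal/mol, that range's farthest reach from its median; a margin here is on the correction alone, not on the reaction energy's own accuracy. This step by the coarser rule: -60.8 kcal/mol, against -59.2 kcal/mol from the calculation, a gap of 1.6 kcal/mol, inside that rule's margin of 2.0 kcal/mol. By the class's rule the estimate is -78.9 kcal/mol plus 18.3 kcal/mol, or -60.6 kcal/mol: a gap of 1.4 kcal/mol to the computed -59.2 kcal/mol, inside that rule's margin of 1.5 kcal/mol; on this step the class's rule is the closer of the two.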